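In `CC(C)C[CH2:9][C:2](=O)[N:7]=[N+:3]=[N-:4]>>CC(C)C[CH2:9][N:7]=[C:2]=O.[N:3]#[N:4]`, which bonds have to change, and how high is the barrier?

One bond forms and two break: C9-N7 forms, C9-C2 breaks and N7-N3 breaks. Two others change their order, so let us take the atoms one at a time and read each off the structures.

The starting material `CC(C)C[CH2:9][C:2](=O)[N:7]=[N+:3]=[N-:4]` is an acyl azide, and this is its Curtius rearrangement. C2 is the carbonyl carbon, bonded to the oxygen, to the methylene carbon C9 and to N7. N7 is the nitrogen of the azide group bonded to C2, and the chain of nitrogens runs on through N3 to N4. On the other side stand the isocyanate `CC(C)CCN=C=O` and dinitrogen, `N#N`.

Now trace each atom. C9 starts on C2 and ends on N7, and it carries the whole branched chain with it, the two methyl groups at the other end included. None of those carbons has a bond that changes. N7 keeps C2 as a neighbour and parts from N3, so its two neighbours in the product are C2 and C9. C2-N7 rises to a double bond. Count the bonds at C2 as a check: it has four on each side, drawn as one to C9, two to the oxygen and one to N7 at the start, and as two to the oxygen and two to N7 at the end. N3 and N4 leave as a molecule of their own. N3-N4, drawn as a double bond in the azide, is the triple bond of `[N:3]#[N:4]`. The plus charge drawn on N3 and the minus charge drawn on N4 are gone from the products, which carry no formal charges.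

All five changes belong to the same step, with a single saddle point between `CC(C)CCC(=O)N=[N+]=[N-]` and the two products. How high is that saddle point?

No structure was relaxed in a solvent: each number there rests on single points at the gas-phase geometries and is set against the gas phase; energies are electronic, at B3LYP-D3(BJ)/def2-SVP, the barrier counted from the minimum at the reactant end of the path; 0.5 kcal/mol or less counts as about the same. The calculation finds a barrier of 35.3 kcal/mol in the gas phase for this step. In acetonitrile the conductor-like model lowers the barrier by 1.2 kcal/mol and SMD lowers it by 0.7 kcal/mol. In toluene the conductor-like model lowers the barrier by 0.7 kcal/mol and SMD lowers it by 0.4 kcal/mol: the second counts as about the same as in the gas phase. In the conductor-like model the barrier comes out about the same in acetonitrile and in toluene: 0.5 kcal/mol apart. The charges are IAO charges. The labelled atoms are, as drawn, the methylene carbon C9, the carbonyl carbon C2 and the azide nitrogens N7, N3 and N4, and the bonds that change at them are C9-N7, C9-C2, N7-N3, C2-N7 and N3-N4. The labelled atoms bear 0.42 e less charge, whatever its sign, at the transition state than at the reactant end of the path. In every 100 steps computed alike whose labelled atoms bear over 0.10 e less charge, signs aside, at the transition state, acetonitrile in the conductor-like model lowers the barrier in 31, raises it in 32 and leaves it about the same in 37: this step belongs to the 31 with the lower barrier; in SMD acetonitrile lowers this step's barrier. With the geometries unchanged, a better level, ωB97M-V/def2-TZVP, gives this step a gas-phase barrier of 26.9 kcal/mol.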